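Look at the two starting materials as drawn, `COc1ccc([C:1]2=[CH:3][O:5][C@@H:6]2C)cc1` and `CCOC(=O)[C:1]1=[CH:3][O:5][C@@H:6]1C`. Each is a four-membered ring holding one oxygen and one carbon-carbon double bond. A methyl group sits on C6, at one end of the O5-C6 bond that breaks. The group we change sits on C1: 4-methoxyphenyl in one member, ethoxycarbonyl in the other. C1 is joined to C6 and to C3, so the changed group stands next to the breaking bond, on an atom that neither makes nor breaks a bond as drawn. As the ring opens, C3-C1 drops to a single bond, C1-C6 rises to a double bond and O5-C3 rises to a double bond. The products are the aldehydes `C/C=C(/C=O)c1ccc(OC)cc1` and `C/C=C(/C=O)C(=O)OCC`.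

The forecaster reasoned that the ethoxycarbonyl group would take up the lone pair of the ring oxygen through the double bond. The forecaster thought that this conjugation would anchor the reactant and be lost on opening, and that the barrier would go up. It expected the 4-methoxyphenyl group to do little for the reactant and to help the transition state and the product mildly. It concluded that the 4-methoxyphenyl member would have the lower barrier and guessed the size of the gap.

The level is ωB97M-V/def2-TZVP//B3LYP-D3(BJ)/def2-SVP in the gas phase and the energies are given in electronic energy, unless something else is named; a barrier is counted from the reactant at its lowest located minimum. The blind forecast that the 4-methoxyphenyl member would have the lower barrier does not hold: the barrier in electronic energy above the reactant at its lowest located minimum at ωB97M-V/def2-TZVP//B3LYP-D3(BJ)/def2-SVP in the gas phase for the 4-methoxyphenyl member, 26.6 kcal/mol, is higher than that for the ethoxycarbonyl member, 23.0 kcal/mol. On the size of the gap, the blind forecast of 3.0 kcal/mol for the gap by which the 4-methoxyphenyl member would lie below the other, both barriers taken in electronic energy above the reactant at its lowest located minimum at ωB97M-V/def2-TZVP//B3LYP-D3(BJ)/def2-SVP in the gas phase, came out 6.6 kcal/mol too large. Member against member, the barrier in electronic energy above the reactant at its lowest located minimum at ωB97M-V/def2-TZVP//B3LYP-D3(BJ)/def2-SVP in the gas phase of the 4-methoxyphenyl member lies 3.6 kcal/mol above that of the ethoxycarbonyl member.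

Now the two transition states, and the one bond that breaks, O5-C6. O5-C6 at the transition state of the ethoxycarbonyl member, 2.02 Å, is longer than that bond at the transition state of the 4-methoxyphenyl member, 1.98 Å. How far the bonds have moved along the path comes next. By bond order is meant the Wiberg bond order in the IAO basis, at B3LYP-D3(BJ)/def2-SVP. On that count, the transition state is central in both members.

The step ends at the two aldehydes, and the reaction energy in electronic energy between the separate, relaxed molecules of the two sides at ωB97M-V/def2-TZVP//B3LYP-D3(BJ)/def2-SVP in the gas phase for the ethoxycarbonyl member, -19.0 kcal/mol, is higher than that for the 4-methoxyphenyl member, -22.7 kcal/mol. Set beside the first pair of barriers, the barrier in electronic energy above the reactant at its lowest located minimum at B3LYP-D3(BJ)/def2-SVP in the gas phase for the 4-methoxyphenyl member, 23.8 kcal/mol, is higher than that for the ethoxycarbonyl member, 19.8 kcal/mol.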